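Let us read the board from left to right: `C/[N:7]=[C:2](\C(F)(F)F)[O:8][c:3]1cccc(C2CC2)c1>>C[N:7]([C:2](C(F)(F)F)=[O:8])[c:3]1cccc(C2CC2)c1`. C2 carries a trifluoromethyl group and is joined to both O8 and N7. N7 carries a methyl group and, as drawn on the left, a double bond to C2. O8 links C2 to C3, and C3 belongs to a six-membered ring with a cyclopropyl group meta to it. On the right, N7 holds the methyl group, the ring and C2, while O8 is bonded to C2 alone. Two bonds at C3 are at stake: C3-N7 forms and C3-O8 breaks. O8-C2 rises to a double bond, and C2-N7 drops to a single bond.

The step drawn here, read from left to right, is a Chapman rearrangement.

From the structures one would expect N7 to attack C3 in a substitution at the ring carbon. The forecaster reasoned that the cyclopropyl group would do nothing to activate C3 toward that attack. The forecaster reasoned too that the trifluoromethyl group would weaken N7 as a nucleophile. The forecaster thought that these features and the array of N7, C2, O8 and C3 would push the barrier up. The forecaster argued that N7 would need to build bonding to C3 before C3-O8 could let go, so C3-N7 should change first. The forecaster judged that the stable amide would keep the transition state from coming late, and that the demand for bonding at C3 would place it central. The forecaster expected one continuous stage with a single transition state and no intermediate.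

Before we walk the path, we set our terms: unless something else is named, barriers are counted from the minimum at the reactant end of the path and given in electronic energy, in the gas phase, at B3LYP-D3(BJ)/def2-SVP. Bond orders are Wiberg bond orders in the IAO basis.

We put our eyes on the two bonds at C3, namely C3-N7 and C3-O8. At 26% of the stretch of the path in which the bonds change, the electronic energy at B3LYP-D3(BJ)/def2-SVP in the gas phase is 35.9 kcal/mol above the minimum at the reactant end of the path, with C3-N7 at 2.08 Å (bond order 0.20), C3-O8 at 1.63 Å (0.75).

Where does the transition state lie? The transition state comes at 46% of the stretch of the path in which the bonds change. The blind forecast that the transition state would be central holds: the two forming and breaking bonds have made 47% of their change in bond order at the transition state, on average: by that measure (under 40% early, over 60% late) it is central; where it lies on the way, in per cent of the stretch, is another measure.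

How high is that point? The calculation gives a barrier of 45.4 kcal/mol in electronic energy above the minimum at the reactant end of the path at ωB97M-V/def2-TZVP//B3LYP-D3(BJ)/def2-SVP in the gas phase. Beside it stands a barrier of 43.7 kcal/mol in electronic energy above the minimum at the reactant end of the path at B3LYP-D3(BJ)/def2-SVP in the gas phase. The blind forecast of 42.0 kcal/mol for the barrier in electronic energy above the minimum at the reactant end of the path at B3LYP-D3(BJ)/def2-SVP in the gas phase was 1.7 kcal/mol too low, which counts as a hit.

Do C3-N7 and C3-O8 change together or one after the other? C3-O8 and C3-N7 are about equally far along at the transition state. Measured along the path, C3-N7 has made half of its change by 49% of the stretch of the path in which the bonds change, and C3-O8 has made half of its change by 47% of that stretch. The blind forecast that C3-N7 would change before C3-O8 along the path stays open: the calculation does not settle it.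

And the course of the whole path? The forecast that the path would run in one stage holds: the path runs in one stage.

We turn once more to C3 and its partners N7 and O8. At 96% of the stretch of the path in which the bonds change, the electronic energy at B3LYP-D3(BJ)/def2-SVP in the gas phase is 8.1 kcal/mol above the minimum at the reactant end of the path, with C3-N7 at 1.56 Å (bond order 0.91), C3-O8 at 2.23 Å (0.05). From the point at 96% of that stretch the energy has 27.4 kcal/mol yet to fall to the minimum at the product end of the path. Overall the step has a reaction energy of -19.3 kcal/mol in electronic energy between the minima at the two ends of the path at B3LYP-D3(BJ)/def2-SVP in the gas phase.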